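The forecaster thought of the ring before anything else on seeing the two structures. The step in question is `CC(=O)[C:6]1=[CH:4][C:3](=O)[C:8]1(C)C>>CC(=O)[C:6]([CH:4]=[C:3]=O)=[C:8](C)C`. The step drawn here, read from left to right, is an electrocyclic ring opening of a cyclobutenone to a vinylketene. The left-hand molecule has a four-membered ring. In it C3 is a carbonyl carbon, C8 carries two methyl groups, C6 carries an acetyl group, and C4 and C6 share the double bond. In the right-hand molecule that ring is open. C3-C8 breaks, C3-C4 rises to a double bond, C6-C8 rises to a double bond, and C4-C6 drops to a single bond. So C3 ends up as the central carbon of a ketene, with its oxygen on one side and C4 on the other.

The forecaster expected the two methyl groups on C8 to lower the barrier somewhat, since they should stabilize the new alkene at that carbon. The acetyl group on C6 should help as well, since it could delocalize the character of the twisting transition state. The forecaster reasoned that the carbonyl at C3 would make the opening feasible, since the ketene should be a low-lying product. The forecaster judged the opening thermally accessible and slow at room temperature, with the substituents trimming the barrier. The forecaster expected the breaking bond to be stretched beyond a normal single bond at the transition state, but it should remain short of complete separation. The forecaster expected the product to lie somewhat under the reactant, and it reasoned that the transition state would therefore sit midway along the path.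

The calculation locates a saddle point with a single imaginary frequency of 553i cm-1. The path has a single stage.

Now for the height of the pass. What follows is free energy (low modes after Grimme, 1 atm) at ωB97M-V/def2-TZVP on geometries from B3LYP-D3(BJ)/def2-SVP in the gas phase wherever nothing else is named, with each barrier counted from the minimum at the reactant end of the path. The surroundings are a side question. Going from the gas phase to the SMD (solvation model based on density) continuum model of acetonitrile at B3LYP-D3(BJ)/def2-SVP, in electronic energy, raises the barrier, counted from the reactant at its lowest located minimum, by 1.4 kcal/mol. Going from the gas phase to the SMD (solvation model based on density) continuum model of toluene at B3LYP-D3(BJ)/def2-SVP, in electronic energy, moves the barrier, counted from the reactant at its lowest located minimum, by 0.9 kcal/mol, which counts as about the same. Method is the other side question, and keeping the structures of the saddle point and of the minima on both sides as B3LYP-D3(BJ)/def2-SVP gave them, the barrier in free energy (low modes after Grimme, 1 atm) above the minimum at the reactant end of the path in the gas phase is 26.3 kcal/mol at B3LYP-D3(BJ)/def2-SVP, 26.4 kcal/mol at B3LYP-D3(BJ)/6-31G(d), 31.2 kcal/mol at ωB97X-D/6-311+G(d,p), 30.6 kcal/mol at ωB97X-D/def2-TZVP and 30.2 kcal/mol at ωB97M-V/def2-TZVP. The blind forecast of 27.0 kcal/mol for the barrier in free energy (low modes after Grimme, 1 atm) above the minimum at the reactant end of the path at ωB97M-V/def2-TZVP//B3LYP-D3(BJ)/def2-SVP in the gas phase lies 3.2 kcal/mol under the calculated value. The overall balance of the step comes to a -1.0 kcal/mol reaction energy in free energy (low modes after Grimme, 1 atm) between the minima at the two ends of the path at ωB97M-V/def2-TZVP//B3LYP-D3(BJ)/def2-SVP in the gas phase.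

Next, the ring bond itself. The opening structure has C3-C8 measuring 1.57 Å at the reactant end of the path, and the saddle point has C3-C8 measuring 2.09 Å at the transition state. For this distance, the forecast of 2.15 Å for C3-C8 is 0.06 Å longer than the calculated value and counts as a hit.

By bond order is meant the Wiberg bond order in the IAO basis, by charge the IAO charge, at B3LYP-D3(BJ)/def2-SVP. Charges at the two ends of that bond come next. The carbonyl carbon appears as C3 with a charge of 0.37 e at the reactant end of the path and C3 with a charge of 0.38 e at the transition state. The dimethyl carbon appears as C8 with a charge of 0.01 e at the reactant end of the path and C8 with a charge of 0.00 e at the transition state.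

The bonds around the ring deserve a look as well. The saddle point carries C3-C8 with a bond order of 0.40, together with C3-C4 with a bond order of 1.34, C6-C8 with a bond order of 1.26 and C4-C6 with a bond order of 1.37. C3-C8 has covered 57% of the way to its product bond order. The blind forecast that the transition state would be central holds: this is a central transition state.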